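In `C[C:6]#[N+:5][N-:3]/[C:7](C)=[C:2](/Cl)[CH3:9]>>C/[CH:6]=[N:5]/[N:3]=[C:7](/C)[C:2](Cl)=[CH2:9]` one bond has to be made, H9-C6, and one has to be broken, H9-C9. The step drawn here, read from left to right, is a [1,6] shift of hydrogen from a methyl group, cis to the dipole on the far carbon of the vinyl group, to the nitrile carbon of an N-vinyl nitrile imine, giving an azine. This shift is one of two rival steps of this nitrile imine, and this calculation does not show it to beat the other, ring closure to a 4H-pyrazole. The reactant is drawn with a formal positive charge on N5 and a formal negative charge on N3. Its nitrile carbon C6 carries a methyl group and has a triple bond to N5. A second methyl group stands on C7. C2 bears the chlorine atom, and C9 is the methyl carbon on C2 that holds H9. The chain that H9 spans, from C9 through C2, C7, N3 and N5 to C6, counts six atoms. The product is an azine drawn with no formal charges. The former H9 stands on C6 there, and C9 has become a methylene end. N5-C6, triple in the reactant, is double in the product. C7-N3 rises to a double bond, C2-C7 drops to a single bond, and C9-C2 rises to a double bond. The class is one in which one molecule becomes another; for both reaction energies the reactant side's energy is taken off the product side's: a difference between the reactant and the product, each at its lowest located minimum; geometries, harmonic frequencies and energies are all computed at B3LYP-D3(BJ)/def2-SVP in the gas phase. This step's reaction energy is -17.0 kcal/mol in electronic energy and -16.6 kcal/mol with zero-point energy: a correction of +0.4 kcal/mol. Every vibration keeps some energy even at absolute zero, its zero-point energy, and the correction is the change of that energy; the number of molecules stays the same, so no free motion is traded for vibration: the correction comes from vibrations that have grown stiffer or softer. Whatever the class, over 17,607 computed steps in which one molecule becomes another, the largest with 26 non-hydrogen atoms, the middle one of the corrections is 0.0 kcal/mol; four in five stay between -0.9 kcal/mol and +1.9 kcal/mol; so the rule by the count of molecules reads, for a step of no known class: its electronic reaction energy unchanged, with 1.9 kcal/mol as the margin. +0.7 kcal/mol is the median correction of 99 counted steps of this one class; four in five of them lie from +0.3 kcal/mol to +1.0 kcal/mol; the step told here stands inside that range. For a further step of the class: add 0.7 kcal/mol to its electronic reaction energy to obtain the one with zero-point energy; margin 0.4 kcal/mol, that range's farthest reach from its median, which covers at least four in five of the counted steps; a margin here is on the correction alone, not on the reaction energy's own accuracy; the class's margin, 0.4 kcal/mol, is more than half of its median correction's 0.7 kcal/mol: the class's rule tells the sign of the correction rather than its size. Here the rule by the count of molecules leaves -17.0 kcal/mol as it stands, and the calculation gives -16.6 kcal/mol: a gap of 0.4 kcal/mol, inside that rule's margin of 1.9 kcal/mol. Worked with the class's median, -17.0 kcal/mol plus 0.7 kcal/mol comes to -16.3 kcal/mol, which lies 0.3 kcal/mol from the computed -16.6 kcal/mol, inside the class's margin of 0.4 kcal/mol; the nearer estimate is the class's.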